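Which bonds are made and which broken in `C/[CH:7]=[N+:8](/C)[O-:1].C[C:9]#[CH:3]>>C[C@H:7]1[N:8](C)[O:1][CH:3]=[C:9]1C`? As drawn, from left to right, this step is a 1,3-dipolar cycloaddition of a nitrone to an alkyne.

Two bonds form, C7-C9 and O1-C3, and none breaks as drawn.

What does each molecule bring to these bonds? The nitrone offers O1, which bears a negative formal charge and is bonded to N8, and C7, which bears one hydrogen and one methyl group. N8 carries a positive formal charge and a methyl group. The alkyne offers C3, its end carbon with one hydrogen, and C9, which bears a methyl group.

Which drawn multiple bonds change? C7-N8 drops to a single bond, and the triple bond C9-C3 becomes a double bond.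

What stands on the right? The product is a ring of five atoms, and neither N8 nor O1 bears a formal charge. C7 is a stereocentre there, bonded to hydrogen, a methyl group, N8 and C9.

The barriers told here are electronic energies, all at B3LYP-D3(BJ)/def2-SVP; barriers are heights above the separated molecules; a solvent model enters by single points alone, on the geometries optimised in the gas phase.

From the gas phase to a conductor-like polarizable continuum model of acetonitrile this step's barrier goes from 12.6 kcal/mol to 16.5 kcal/mol: the change of medium shifts the barrier by +3.9 kcal/mol.

Looking at all 473 counted steps of this class, the median shift of the barrier is +3.8 kcal/mol; eight of ten lie between +2.3 kcal/mol and +5.1 kcal/mol; this step belongs to those counted and lies within that span.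

Should a further step of the class come up, its barrier in the gas phase plus 3.8 kcal/mol stands for the one in the conductor-like model of acetonitrile, the margin being 1.5 kcal/mol, the span's greatest distance from the median; what the margin covers is the shift's spread among the counted steps, not a model's error.

On the present step 12.6 kcal/mol plus 3.8 kcal/mol comes out at 16.4 kcal/mol; the barrier computed in the conductor-like model of acetonitrile is 16.5 kcal/mol; the gap, 0.1 kcal/mol, lies inside the margin; without the 3.8 kcal/mol of the rule the gap is 3.9 kcal/mol.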